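Aryl shift, oxygen to nitrogen. The forecaster could see the structures, `C/[N:4]=[C:2](\C)[O:3][c:1]1ccccc1F` going to `C[N:4]([C:2](C)=[O:3])[c:1]1ccccc1F`, and it was told which bonds change, at which level and in which medium. It could see no number of the calculation at all.

In the reactant the aryl ring hangs on O3 through C1, and a fluorine stands on the ring carbon next to C1. C2 carries O3, a methyl group and a double bond to N4, and N4 carries a second methyl group. C1-O3 breaks and C1-N4 forms, so the aryl group moves from oxygen to nitrogen. O3-C2 rises to a double bond and C2-N4 drops to a single bond, which gives the amide.

The forecaster pictured C1 bound to O3 and N4 at once in the transition state. It reasoned that the ipso carbon would become briefly tetrahedral-like, as in the addition step of a nucleophilic aromatic substitution. It argued that the nitrogen lone pair would have to reach C1 at a very acute angle. The forecaster concluded that the geometry would be unfavourable, and that the fluorine should trim the barrier a little by making C1 more electrophilic. The forecaster guessed one figure for the barrier on that reasoning.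

The forecaster expected both partial bonds to C1 to be long and of similar length. It reasoned that the product would trade a carbon-oxygen single bond and a carbon-nitrogen double bond for a carbonyl and an amide nitrogen. The forecaster argued that this driving force should pull the saddle toward the reactant side, which would leave the breaking bond somewhat shorter than the forming one. It judged that the constraint of bridging both atoms would keep the saddle essentially balanced, so it guessed a central transition state.

Now the energies. Energies are given in electronic energy at ωB97M-V/def2-TZVP//B3LYP-D3(BJ)/def2-SVP in the gas phase, unless something else is named, and a barrier is counted from the minimum at the reactant end of the path. For the shift itself the calculation gives a barrier of 41.2 kcal/mol in electronic energy above the minimum at the reactant end of the path at ωB97M-V/def2-TZVP//B3LYP-D3(BJ)/def2-SVP in the gas phase. The blind forecast of 38.0 kcal/mol for the barrier in electronic energy above the minimum at the reactant end of the path at ωB97M-V/def2-TZVP//B3LYP-D3(BJ)/def2-SVP in the gas phase came out 3.2 kcal/mol too low. The step as a whole has a reaction energy in electronic energy between the minima at the two ends of the path at ωB97M-V/def2-TZVP//B3LYP-D3(BJ)/def2-SVP in the gas phase that comes to -17.9 kcal/mol. The path has a single stage.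

Next the bond being broken, which starts with C1-O3 at 1.37 Å at the reactant end of the path. The optimised structure then has C1-O3 at 1.68 Å at the transition state; the forecast of 1.88 Å for C1-O3 came out 0.20 Å too long. The forming bond ends as C1-N4 at 1.42 Å at the product end of the path. Its partial form comes out in the calculation as C1-N4 at 1.81 Å at the transition state, and the forecast of 1.98 Å for C1-N4 came out 0.17 Å too long.

Lengths alone leave the electronic side open, so on to the other measures. By bond order is meant the Wiberg bond order in the IAO basis, by charge the IAO charge, at B3LYP-D3(BJ)/def2-SVP. The two bonds to C1 carry a bond order of 0.52 for C1-N4 at the transition state and a bond order of 0.59 for C1-O3. The two bonds around C2 carry a bond order of 1.26 for O3-C2 and a bond order of 1.56 for C2-N4. The charge pair on the oxygen is -0.33 e on O3 at the reactant end of the path against -0.39 e on O3 at the transition state. The pair on the nitrogen is -0.32 e on N4 at the reactant end of the path against -0.22 e on N4 at the transition state.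

How far have the two bonds to C1 come? C1-N4 stands at 50% of its change in bond order, and C1-O3 stands at 41% of its change in bond order. On average the two forming and breaking bonds stand at 46% of their change in bond order. On the look of the saddle, the blind forecast that the transition state would be central holds: the saddle point is central.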